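The forecaster thought first of a dipole adding across a double bond, with a new ring of five atoms as the result. The structures say this much by themselves. Partner A is `C[C:5]#[N+:4][O-:7]`, which bears N4, C5 and O7, and partner B is `CC(=O)/[CH:8]=[CH:3]/N(C)C`, which bears C3 and C8. In the product `CC(=O)[C@@H:8]1[C:5](C)=[N:4][O:7][C@H:3]1N(C)C` the C5-C8 bond is new, and so is the O7-C3 bond. C3 carries the dimethylamino group and C8 carries the acetyl group, and both groups are still in place in the product. The whole change, with the labels on the reacting atoms, is `C[C:5]#[N+:4][O-:7].CC(=O)/[CH:8]=[CH:3]/N(C)C>>CC(=O)[C@@H:8]1[C:5](C)=[N:4][O:7][C@H:3]1N(C)C`.

From that drawing the forecaster reasoned about polarity. It reasoned that the amino group would push electron density toward C8, and that the acetyl group would pull in the same direction. The forecaster concluded that C8 should be the nucleophilic end of the alkene and C3 the electrophilic end. On the other molecule, the forecaster pictured C5 as the electrophilic atom and O7 as the nucleophilic one. The forecaster argued that the push and the pull should reinforce each other, so the two new bonds should be made unevenly. It expected something close to an attack of C8 on C5, with the oxygen closing onto C3 afterwards. The carbon-carbon contact was therefore expected to be fairly short at the transition state, and the oxygen-carbon contact was expected to stay long.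

For the barrier, the forecaster thought that the electronic cost should be low, since it saw a small dipole meeting an alkene with electron density to spare. It expected the joining of two free molecules into one to add a free energy penalty on top. Both contacts were expected to be long against their lengths in the product, so the forecaster guessed an early transition state.

Now to the calculation, beginning with the geometry. The saddle point is the one with the acetyl carbonyl group s-trans to the reacting double bond, the reacting atoms form a ring of five atoms there, and it has a single imaginary frequency of 393i cm-1. The optimised structure shows C5-C8 measuring 2.14 Å at the transition state, against C5-C8 measuring 1.52 Å at the product end of the path. On this distance, the blind forecast of 2.10 Å for C5-C8 at the transition state is 0.04 Å shorter than the calculated value and counts as a hit. The other contact comes out as O7-C3 measuring 2.44 Å, and the finished ring has O7-C3 measuring 1.48 Å at the product end of the path. The blind forecast of 2.75 Å for O7-C3 at the transition state is 0.31 Å longer than the calculated value.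

Next comes the motion across the saddle point. In the vibration that carries the system over, C5-C8 makes up 79% of the stretching of the two forming bonds in the imaginary mode, and O7-C3 makes up 21% of the stretching of the two forming bonds in the imaginary mode. As for the course of the reaction, the path runs in one stage, and along the path O7-C3 lags behind C5-C8.

How much electron density passes between the two molecules? A word on terms: by bond order is meant the Wiberg bond order in the IAO basis, by charge the IAO charge, at B3LYP-D3(BJ)/def2-SVP. At the top of the climb partner A has taken up 0.14 e of charge at the transition state, and partner B has given up 0.14 e of charge at the transition state.

Then the energies. Their convention: what follows is free energy (harmonic, 1 atm) at ωB97M-V/def2-TZVP on geometries from B3LYP-D3(BJ)/def2-SVP in the gas phase wherever nothing else is named, with each barrier counted from the separated molecules. The ring closure comes with a -24.0 kcal/mol reaction energy in free energy (harmonic, 1 atm) between the separate, relaxed molecules of the two sides at ωB97M-V/def2-TZVP//B3LYP-D3(BJ)/def2-SVP in the gas phase. The surroundings were also tested on the same geometries. For the first of the two solvents, going from the gas phase to the SMD (solvation model based on density) continuum model of toluene at B3LYP-D3(BJ)/def2-SVP, in electronic energy, raises the barrier, counted from the separated molecules, by 3.3 kcal/mol. For the second, going from the gas phase to the SMD (solvation model based on density) continuum model of acetonitrile at B3LYP-D3(BJ)/def2-SVP, in electronic energy, raises the barrier, counted from the separated molecules, by 3.8 kcal/mol. The choice of functional matters too, and one of the alternatives gives a barrier of 25.6 kcal/mol in free energy (harmonic, 1 atm) above the separated molecules at M06-2X/def2-TZVP//B3LYP-D3(BJ)/def2-SVP in the gas phase. The reference method arrives at a barrier of 22.8 kcal/mol in free energy (harmonic, 1 atm) above the separated molecules at ωB97M-V/def2-TZVP//B3LYP-D3(BJ)/def2-SVP in the gas phase. Set against that figure, the blind forecast of 20.0 kcal/mol for the barrier in free energy (harmonic, 1 atm) above the separated molecules at ωB97M-V/def2-TZVP//B3LYP-D3(BJ)/def2-SVP in the gas phase lies 2.8 kcal/mol under the calculated value.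

What remains is where on the way from reactants to product the saddle point lies. Counted bond by bond, C5-C8 stands at 33% of its change in bond order at the transition state, and O7-C3 stands at 18% of its change in bond order. Over the pair, on average the two forming bonds stand at 26% of their change in bond order. On the position, the blind forecast that the transition state would be early holds: this is an early transition state.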